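`Clc1ccc([C:4]#[CH:7])cc1.C[B:9](C)[Cl:3]`

In the drawing, the alkyne carbon C4 carries a chlorophenyl ring and its neighbour C7 carries a single hydrogen. The boron B9 carries two methyl groups and the chlorine Cl3. The step as drawn is `Clc1ccc([C:4]#[CH:7])cc1.C[B:9](C)[Cl:3]>>C[B:9](C)/[C:4](c1ccc(Cl)cc1)=[CH:7]\[Cl:3]`. The step drawn here, read from left to right, is a haloboration of an alkyne, boron and the halogen adding to one side over four centres. Partner A is `[CH:7]#[C:4]c1ccc(Cl)cc1`, which bears C4 and C7, and partner B is `C[B:9](C)[Cl:3]`, which bears Cl3 and B9.

Reading across the arrow, two bonds form, C4-B9 and C7-Cl3, and one breaks, B9-Cl3. C4-C7 drops to a double bond. The chlorine on the ring and the two methyl groups on boron keep their places. C7 keeps its hydrogen, and in the product as drawn, boron and Cl3 stand on the same side of the C4-C7 double bond. For a chemist planning around this step, several things stay open. How far apart are the reacting atoms at the transition state? How much of each bond change has happened there? Does the chlorine leave boron and reach carbon in separate moves? Which partner gives electrons, what does it cost to bend each partner into shape, and how high is the climb?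

The optimised transition state shows C4-B9 at 1.77 Å and C7-Cl3 at 2.41 Å and B9-Cl3 at 2.01 Å at the transition state. The bond orders are of Wiberg's kind, in the IAO basis and the charges are IAO charges. Now for the progress of each bond: C4-B9 stands at 59% of its change in bond order at the transition state, C7-Cl3 stands at 24% of its change in bond order, and B9-Cl3 stands at 39% of its change in bond order. At the transition state, C4-B9 is further along than C7-Cl3. The three forming and breaking bonds have made 41% of their change in bond order on average at the transition state, and this is a central transition state.

Now the chlorine's move. Along the path B9-Cl3 and C7-Cl3 change together, and the path runs in one stage.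

Which way does charge flow? Partner A has given up 0.25 e of charge at the transition state, and partner B has taken up 0.25 e of charge at the transition state.

Next comes the cost of the whole move. For the energies, unless something else is named, an energy here is an electronic energy at B3LYP-D3(BJ)/def2-SVP in the gas phase and a barrier is counted from the complex of the two partners. What does the bending cost each partner? The electronic distortion energy of partner B at B3LYP-D3(BJ)/def2-SVP in the gas phase, 26.7 kcal/mol, is larger than that of partner A, 15.5 kcal/mol.

How high is the climb, then? The calculation gives a 24.3 kcal/mol barrier at B3LYP-D3(BJ)/def2-SVP in the gas phase, in electronic energy, above the complex of the two partners.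

And where does the step end? The computed path closes with a reaction energy of -6.3 kcal/mol at B3LYP-D3(BJ)/def2-SVP in the gas phase, in electronic energy, between the minima at the two ends of the path.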